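`C[Si](C)(C)O[C@H:6]1[C:9](C)=[CH:3][C:4]1=O`

Start with the groups on the ring. C6 carries a hydrogen and an oxygen that bears a trimethylsilyl group, so from here on you can call that the silyloxy group. Its neighbour C9 carries a methyl group and stands in a double bond to C3. C3 carries a single hydrogen. C4 is the carbonyl carbon, bonded to both C3 and C6. The ring has four members.

Here is the step as drawn, with the reacting atoms labelled: `C[Si](C)(C)O[C@H:6]1[C:9](C)=[CH:3][C:4]1=O>>C[Si](C)(C)O/[CH:6]=[C:9](/C)[CH:3]=[C:4]=O`.

As drawn, from left to right, this step is an electrocyclic ring opening of a cyclobutenone to a vinylketene.

What do you see change between the two sides? C4-C6 breaks, and it is the only bond that does. C4-C3 rises to a double bond. C9-C6 rises to a double bond. C3-C9 drops to a single bond. The carbonyl oxygen stays on C4, which now stands between C3 and that oxygen in the ketene. The silyloxy group stays on C6, and the methyl group stays on C9.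

What can you say from the structures alone? Let us hear what a forecaster expected from them. The forecaster reasoned that the silyloxy oxygen should help strongly. Its lone pair should mix into the new pi system as C4-C6 stretches. The methyl group on C9 should add a little more stabilisation to the developing diene part. Opening the four-membered ring should push the step forward, and forming a conjugated vinylketene should push it too. The forecaster concluded that these effects would keep the barrier down.

And where should the transition state sit? The forecaster expected a reaction close to thermoneutral or mildly exothermic. The gain from opening the ring should be balanced against what the forecaster mistook for the loss of the carbonyl, a group that in fact stays as part of the ketene. The forecaster reasoned that the transition state should therefore be central, with C4-C6 stretched and the new pi bonds only partly formed. What shape should the path have? The forecaster pictured a single pericyclic event with no intermediate, so the path should run in one stage.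

Now turn to the calculation. Two conventions apply from here on. Unless something else is named, an energy here is an electronic energy at B3LYP-D3(BJ)/def2-SVP in the gas phase, and a barrier is counted from the minimum at the reactant end of the path. Bond orders are Wiberg bond orders in the IAO basis and charges are IAO charges.

Your eye belongs on C4-C6, the one bond that breaks. What do you find partway up the climb? Look at its length and bond order, and at the energy beside them.

28% into the stretch of the path in which the bonds change, the electronic energy at B3LYP-D3(BJ)/def2-SVP in the gas phase stands at 28.7 kcal/mol above the minimum at the reactant end of the path; C4-C6 is 1.89 Å long (bond order 0.67).

Where along that stretch is the transition state? The transition state comes at 53% of the stretch of the path in which the bonds change. And what about the breaking bond itself? C4-C6 is half changed at 47% of that stretch. The blind forecast that the transition state would be central holds: judged by how far the bond changes have come, the transition state is central.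

How high does the transition state stand? The calculation arrives at a barrier in electronic energy above the minimum at the reactant end of the path at B3LYP-D3(BJ)/def2-SVP in the gas phase that comes to 35.8 kcal/mol. Beside it stands a barrier in electronic energy above the minimum at the reactant end of the path at ωB97M-V/def2-TZVP//B3LYP-D3(BJ)/def2-SVP in the gas phase that comes to 38.9 kcal/mol. Against these heights, the blind forecast of 23.0 kcal/mol for the barrier in electronic energy above the minimum at the reactant end of the path at B3LYP-D3(BJ)/def2-SVP in the gas phase came out 12.8 kcal/mol too low.

And the shape of the whole path? The blind forecast that the path would run in one stage holds: the path has a single stage.

Now cross to the far side of the transition state and look at C4-C6 once more.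

77% into the stretch of the path in which the bonds change, the electronic energy at B3LYP-D3(BJ)/def2-SVP in the gas phase stands at 29.9 kcal/mol above the minimum at the reactant end of the path; C4-C6 is 2.32 Å long (bond order 0.20). The point at 77% of that stretch is not the path's end: its energy stands 35.1 kcal/mol above the minimum at the product end of the path. The step has a reaction energy in electronic energy between the minima at the two ends of the path at B3LYP-D3(BJ)/def2-SVP in the gas phase that comes to -5.2 kcal/mol.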